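`COc1cccc([N:6]=[N+:8]=[N-:7])c1.C[C:1]#[C:3]Br>>COc1cccc(-[n:6]2[n:8][n:7][c:1](C)[c:3]2Br)c1`

`CC(C)(C)[N:6]=[N+:8]=[N-:7].C[C:1]#[C:3]Br>>CC(C)(C)[n:6]1[n:8][n:7][c:1](C)[c:3]1Br`

Taken from left to right as drawn, the one reaction is a 1,3-dipolar cycloaddition of an azide to an alkyne and so is the other.

The single change between the two structures is the group on N6: the 3-methoxyphenyl member has a 3-methoxyphenyl group there, the tert-butyl member a tert-butyl group. The left-hand side of each reaction holds two molecules. One is the azide, a chain of three nitrogens, N6, N8 and N7, with a formal plus charge on N8 and a formal minus charge on N7. The other is the alkyne, whose carbons C1 and C3 carry a methyl group and a bromine atom. The right-hand side holds one molecule with a five-membered ring, and read around that ring the atoms run N6, N8, N7, C1, C3. It has no formal charges. Two bonds stand on the right-hand side that the left-hand side lacks: N6-C3 forms and N7-C1 forms. The triple bond of the alkyne and the azide's chain of double bonds are gone as drawn; C3-C1, N6-N8 and N8-N7 are ring bonds on the right-hand side. On both sides the group is bonded directly to N6, an atom whose bonds change. In the 3-methoxyphenyl member a carbon of the benzene ring is attached to N6, and the methoxy group stands further off, on the meta carbon of that ring. In the tert-butyl member the central carbon of the group is attached to N6. On the right-hand side the group stands one atom away from C3, the carbon that bears bromine.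

Lower means more negative or less positive, and a lower member is named only where the two differ by more than 1.0 kcal/mol; the structures of reactants and products were optimised once, at B3LYP-D3(BJ)/def2-SVP, and their harmonic frequencies come from that level too; neither the level nor the medium changes: each number is a reaction energy at B3LYP-D3(BJ)/def2-SVP in the gas phase; a reaction energy is, for both members, the difference between the separate, relaxed molecules of the two sides, left-hand side subtracted from right-hand side; the conditions behind a free energy are an ideal gas at 1 atm for each molecule, and 298.15 K; a product that is one molecule has less free motion than the two reactants had, and only the free energy counts that loss of entropy.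

Taken in electronic energy, the reaction energy is -71.0 kcal/mol in the 3-methoxyphenyl member's case and -73.3 kcal/mol in the tert-butyl member's; the two differ by 2.3 kcal/mol, with the tert-butyl member the lower.

In free energy the 3-methoxyphenyl member shows a reaction energy of -54.5 kcal/mol, the tert-butyl member one of -55.9 kcal/mol: the tert-butyl member is lower in reaction energy by 1.4 kcal/mol.

Run the tert-butyl member's reaction forwards and the 3-methoxyphenyl member's backwards, on paper: the energy of that exchange is the tert-butyl member's reaction energy less the 3-methoxyphenyl member's.

Between electronic energy and free energy the shifts in reaction energy are +16.5 kcal/mol for the 3-methoxyphenyl member, +17.4 kcal/mol for the tert-butyl member; the difference between the two changes by 0.9 kcal/mol, from -2.3 kcal/mol to -1.4 kcal/mol.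

For 420 pairs from 327 reactions of the class, by size, reaction energies shift by 18.2 kcal/mol in the median and differences change by 0.4 kcal/mol; eight in ten differences change by no more than 0.8 kcal/mol; of 264 pairs with a lower member in electronic energy, that member is still the lower in free energy in 225, the other one in none, and the call is too close in 39; this pair was itself counted.

For a pair of the class that was not counted, carry the difference in electronic energy over unchanged; eight times out of ten the difference in free energy lies within 0.8 kcal/mol of that; of the 264 ranked pairs the ranking survives in 225; for a single reaction energy the median shift is 18.2 kcal/mol, two times the difference's 0.4 kcal/mol or more; the counts compare one setting with the other and give no verdict on the harmonic treatment.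

Held against that rule, this pair's difference changes by 0.9 kcal/mol, outside the rule's 0.8 kcal/mol; the ranking is the same both times: the tert-butyl member lies lower in electronic energy and in free energy.

How often such an estimate holds was counted on some computed cases of the class; for further cases it may hold less often.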